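Question: for the step below, what barrier and what transition state can be reasoned from the structures alone, and how do they compare with the calculation?

The forecaster could see the two structures, the bonds that change, the level and the medium, and it could see no number of the calculation. What it had before it is this reaction: `N#Cc1ccc([N:1]=[N+:8]=[N-:6])cc1.FC(F)C[C:9]#[CH:7]>>N#Cc1ccc(-[n:1]2[n:8][n:6][cH:7][c:9]2CC(F)F)cc1`. The step drawn here, read from left to right, is a 1,3-dipolar cycloaddition of an azide to an alkyne. Partner A is `N#Cc1ccc([N:1]=[N+:8]=[N-:6])cc1`, which bears N1, N6 and N8, and partner B is `[CH:7]#[C:9]CC(F)F`, which bears C7 and C9.

N1 is the azide nitrogen that carries the aryl ring with its cyano group, N8 is the middle nitrogen, and N6 is the terminal one. C7 is the alkyne carbon that carries hydrogen, and C9 is the one that carries the difluoroethyl chain. As drawn, N1-C9 and N6-C7 form, so a ring closes. The product carries a five-membered ring of three nitrogens and two carbons, with the aryl ring on one nitrogen and the chain on the neighbouring carbon.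

With no metal present, the barrier should be that of a plain thermal ring closure. The forecaster judged that neither partner would be strongly activated. The cyano group should make partner A a slightly better acceptor. The difluoroethyl chain should be mildly withdrawing through its saturated linker. Both partners would then be somewhat electron-poor, and the forecaster reasoned that this pairing would keep the barrier from falling much. From this the forecaster inferred a single figure for the barrier above the complex of the two partners.

The forecaster expected both new bonds to form in one concerted step, though to unequal extents. The forecaster reasoned that the aryl ring and the difluoroethyl chain would keep N1 and C9 apart and make N1-C9 the longer forming bond. It expected N6-C7, between the two terminal atoms, to be shorter and more developed. The forecaster guessed a length for each of the two. The forecaster pictured a central transition state midway along the path, with both forming bonds still long.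

The calculation now takes these items one at a time. The optimised saddle point has a single imaginary frequency of 401i cm-1. Between the two substituted atoms it has an N1-C9 distance of 2.27 Å at the transition state, and the forecast of 2.25 Å for N1-C9 was 0.02 Å too short, which counts as a hit. For the other new bond the calculation finds an N6-C7 distance of 2.08 Å; the forecast of 2.10 Å for N6-C7 was 0.02 Å too long, which counts as a hit. The new ring, for comparison, has an N1-C9 distance of 1.37 Å at the product end of the path and an N6-C7 distance of 1.36 Å. The motion across the saddle is shared out as well: N1-C9 makes up 28% of the stretching of the two forming bonds in the imaginary mode, and N6-C7 makes up 72% of the stretching of the two forming bonds in the imaginary mode.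

Next comes the state of the bonds, and by bond order is meant the Wiberg bond order in the IAO basis, by charge the IAO charge, at B3LYP-D3(BJ)/def2-SVP. The saddle point carries an N1-C9 bond order of 0.24 at the transition state and an N6-C7 bond order of 0.34. Among the bonds already present, the structure has an N8-N6 bond order of 2.12 and a C9-C7 bond order of 2.52. N1-C9 has made 20% of its change in bond order, and N6-C7 has made 26% of its change in bond order. On average the two forming bonds stand at 23% of their change in bond order, with a synchronicity of 0.87 at the transition state. On the place of the saddle point along the path, the blind forecast that the transition state would be central does not hold: this is an early transition state.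

What remains is the energy of the climb; unless the sentence names something else, read every energy as enthalpy at ωB97M-V/def2-TZVP on geometries from B3LYP-D3(BJ)/def2-SVP in the gas phase and every barrier as measured from the complex of the two partners. The step as a whole comes with a reaction energy of -62.1 kcal/mol between the minima at the two ends of the path, in enthalpy at ωB97M-V/def2-TZVP//B3LYP-D3(BJ)/def2-SVP in the gas phase. Reshaping the two partners has its price: the electronic distortion energy of partner B at B3LYP-D3(BJ)/def2-SVP in the gas phase, 8.2 kcal/mol, is smaller than that of partner A, 19.4 kcal/mol. Against that stands the contact between them, with an electronic interaction energy of -13.9 kcal/mol between the two distorted partners at the transition state at B3LYP-D3(BJ)/def2-SVP in the gas phase.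

Last comes the barrier itself: the barrier in enthalpy above the complex of the two partners in the gas phase, always with the saddle point and the minima on both sides as optimised at B3LYP-D3(BJ)/def2-SVP, comes to 18.9 kcal/mol at B3LYP-D3(BJ)/def2-SVP, 16.8 kcal/mol at B3LYP/6-31G(d), 24.2 kcal/mol at ωB97X-D/6-311+G(d,p), 23.1 kcal/mol at ωB97X-D/def2-SVP and 23.7 kcal/mol at ωB97M-V/def2-TZVP. The blind forecast of 25.0 kcal/mol for the barrier in enthalpy above the complex of the two partners at ωB97M-V/def2-TZVP//B3LYP-D3(BJ)/def2-SVP in the gas phase was 1.3 kcal/mol too high, which counts as a hit.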